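`CC(C)(c1cccc(Cl)c1)[C:9]#[CH:5].C[S:4][OH:6]>>CC(C)(c1cccc(Cl)c1)/[CH:9]=[CH:5]/[S@:4](C)=[O:6]`

`CCOC(=O)C(C)(C)[C:9]#[CH:5].C[S:4][OH:6]>>CCOC(=O)C(C)(C)/[CH:9]=[CH:5]/[S@:4](C)=[O:6]`

Read from left to right, both reactions drawn here are of one class: each is a syn addition of a sulfenic acid to an alkyne over five centres, giving the vinyl sulfoxide.

The single change between the two structures is one group on the alkyne partner. Each alkyne is a terminal one: C5 carries a hydrogen, and C9 is bonded to a quaternary carbon that bears two methyl groups and the varied group. In the 3-chlorophenyl member that group is a benzene ring with chlorine meta to the point of attachment; in the ethoxycarbonyl member it is an ethyl ester, joined through its carbonyl carbon. The other partner is the same in both reactions: a sulfenic acid with a methyl group on sulfur, S4 bonded to O6 and O6 to H6.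

In both reactions two bonds form and one breaks. C5-S4 forms, C9-H6 forms, and O6-H6 breaks, so the hydrogen passes from oxygen to the internal alkyne carbon while sulfur attaches to the terminal one. C9-C5, a triple bond in the alkyne, is a double bond in the product. O6 stays on S4 and becomes the sulfoxide oxygen, with S4-O6 going from a single to a double bond as drawn. The varied group is on no reacting atom: it sits on the quaternary carbon, which is next to C9. Each product is a vinyl sulfoxide with the methyl group still on sulfur, and with sulfur on C5 and the quaternary carbon on C9 on opposite sides of the double bond as drawn.

Both media use one set of geometries, optimised in the gas phase; the zero of both barriers is the separated molecules; no lower barrier is named where the two lie within 1.0 kcal/mol; the numbers compared are electronic energies at B3LYP-D3(BJ)/def2-SVP.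

In the gas phase, the 3-chlorophenyl member has a barrier of 8.5 kcal/mol and the ethoxycarbonyl member one of 7.3 kcal/mol, a gap of 1.2 kcal/mol with the ethoxycarbonyl member as the lower.

In a conductor-like polarizable continuum model of toluene one finds a barrier of 10.1 kcal/mol for the 3-chlorophenyl member and of 9.1 kcal/mol for the ethoxycarbonyl member: 1.0 kcal/mol apart, and so too close to call.

With the change of medium the 3-chlorophenyl member's barrier moves by +1.6 kcal/mol and the ethoxycarbonyl member's by +1.8 kcal/mol; the ethoxycarbonyl member's barrier less the 3-chlorophenyl member's makes a gap of -1.2 kcal/mol before the change and of -1.0 kcal/mol after, a move of 0.2 kcal/mol.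

Among 274 counted pairs that 197 reactions of the class form, a single barrier moves by a median of 1.8 kcal/mol, the gap of a pair by a median of 0.2 kcal/mol, signs left aside; eight of ten gaps stay within 0.4 kcal/mol; where the gap is called in the gas phase, in 119 pairs, the order holds in the conductor-like model of toluene in 111, turns in none and is too close to call in 8; the class's count takes in this pair too.

For a further pair of this class, the gap in the conductor-like model of toluene is usually found within 0.4 kcal/mol of the gap in the gas phase; a barrier by itself moves by 1.8 kcal/mol in the median, at least twice as far as a gap (0.2 kcal/mol); what is counted is what the change of medium does to a pair's gap, not the error of the continuum model.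

This pair's own move of the gap, 0.2 kcal/mol, lies within the 0.4 kcal/mol that covers eight cases of ten; and the order that is called in the gas phase cannot be called in the conductor-like model of toluene.

How often such an estimate holds was counted on some computed cases of the class; for further cases it may hold less often.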